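`O=[N+]([O-])[C:2]1=[CH:6][C@@H:1]2O[C@H:8]1[CH:3]=[CH:9]2>>O=[N+]([O-])[c:2]1[cH:6][cH:1]o[cH:8]1.[CH:9]#[CH:3]`

`Fc1cc(F)cc([C:2]2=[CH:6][C@@H:1]3O[C@H:8]2[CH:3]=[CH:9]3)c1>>Fc1cc(F)cc(-[c:2]2[cH:6][cH:1]o[cH:8]2)c1.[CH:9]#[CH:3]`

The two reactions drawn here belong to one class: read from left to right, each is a retro-Diels-Alder loss of an alkyne from a 7-oxanorbornadiene to a furan.

The single change between the two structures is the group on C2: a nitro group in the nitro member, a 3,5-difluorophenyl group in the 3,5-difluorophenyl member. All other atoms of the two reactants are drawn alike. Each reactant is a bicycle, a six-membered carbon ring spanned by a bridge of one oxygen atom. This oxygen joins the bridgehead carbons C1 and C8. C1 is bonded to C6 and C9, and C8 to C2 and C3. C6-C2 and C3-C9 are double bonds. Two bonds break in both members, C1-C9 and C8-C3, and no bond forms. C3 and C9 leave as ethyne, whose triple bond is the former C3-C9 double bond. In the ring that remains, C1-C6 rises to a double bond, C2-C8 rises to a double bond and C6-C2 drops to a single bond, and the oxygen stays bonded to C1 and C8. That ring is a furan. The varied group sits on C2, an end of neither breaking bond. C2 is bonded directly to C8, an atom that loses a bond, and is separated by C6 from C1, the other bridgehead that loses a bond. The group stays on C2 in the furan product of each member.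

No lower barrier is named where the two lie within 1.0 kcal/mol; the two barriers have the same kind of zero: the reactant at its lowest located minimum; the barriers are given at B3LYP-D3(BJ)/def2-SVP, in the gas phase, all of them; no structure is optimised anew for the other kind of energy: geometries and harmonic frequencies are those of B3LYP-D3(BJ)/def2-SVP; for the free energies every molecule counts as an ideal gas at 1 atm and 298.15 K.

In electronic energy one finds a barrier of 35.5 kcal/mol for the nitro member and of 36.8 kcal/mol for the 3,5-difluorophenyl member, a gap of 1.3 kcal/mol with the nitro member as the lower.

In free energy, the nitro member has a barrier of 31.8 kcal/mol and the 3,5-difluorophenyl member one of 33.1 kcal/mol; the nitro member's is the lower by 1.3 kcal/mol.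

From electronic energy to free energy the nitro member's barrier moves by -3.7 kcal/mol and the 3,5-difluorophenyl member's by -3.7 kcal/mol: taken as the 3,5-difluorophenyl member's barrier less the nitro member's, the gap is +1.3 kcal/mol before the change and after, the same to the tenth.

Over 202 counted pairs, made of 157 reactions of this class, 3.7 kcal/mol is the median size of a barrier's move and 0.2 kcal/mol that of a gap's; eight of ten gaps move by 0.5 kcal/mol or less; among the 95 pairs with a called gap in electronic energy the order is the same in free energy for 82, the other way round for none and too close to call for 13; this pair is one of those counted.

Where a further pair of the class comes in, the gap in electronic energy stands for the gap in free energy, give or take 0.5 kcal/mol in eight cases of ten; a barrier by itself moves by 3.7 kcal/mol in the median, at least twice as far as a gap (0.2 kcal/mol); the 0.5 kcal/mol comes from the spread of the gaps' moves and says nothing of the error of the harmonic treatment.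

This pair's own move of the gap, 0.0 kcal/mol, lies within the 0.5 kcal/mol that covers eight cases of ten; the pair's order holds: the nitro member has the lower barrier in electronic energy and in free energy.

How often such an estimate holds was counted on some computed cases of the class; for further cases it may hold less often.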